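Which bonds have to be made and broken in `CC(C)(C)[CH2:1][CH2:7][N+:8](C)(C)[O-:3]>>CC(C)(C)[CH:1]=[CH2:7].C[N:8](C)[OH:3]`?

As drawn, from left to right, this step is a Cope elimination.

Read from the labels, one bond forms and two break. H1-O3 forms, while H1-C1 breaks and C7-N8 breaks. The bond C1-C7 stays between its two carbons and rises to a double bond.

What is the starting molecule? It is an amine oxide, one neutral molecule with formal charges on two bonded atoms. N8 carries the positive charge and O3 the negative charge. Beside O3, N8 bears two methyl groups and the chain carbon C7.

What sits at the two carbons of the chain? C7 is a methylene group, bonded to N8 and to C1, with two hydrogens of its own. C1 is a methylene group too: it bears H1, a second hydrogen and a tert-butyl group, whose quaternary carbon carries three methyl groups.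

Which atom takes up H1? As drawn, C1, C7, N8 and O3 form an unbranched chain of reacting atoms, with H1 on C1 at one end and the negatively charged O3 at the other. O3 is the atom that receives H1.

What comes out? Two molecules stand on the right. One is an alkene with its new double bond between C1 and C7: C1 now bears the tert-butyl group and one hydrogen, and C7 is a terminal methylene group. The other is dimethylhydroxylamine: O3 now bears the former H1, and N8, now uncharged, bears O3 and the two methyl groups.

Counted from the reactant at its lowest located minimum; in this class one molecule passes through the saddle point; all at B3LYP-D3(BJ)/def2-SVP in the gas phase, the geometries and harmonic frequencies too. Added here is the change in zero-point energy, the energy that a molecule's vibrations keep even at absolute zero. This reaction's barrier: 18.2 kcal/mol in electronic energy, 13.8 kcal/mol with zero-point energy; the correction is -4.4 kcal/mol. 63 reactions counted for the class: a median correction of -4.3 kcal/mol, four in five between -4.8 kcal/mol and -3.5 kcal/mol. For a further reaction of the class: its electronic barrier less 4.3 kcal/mol, margin 0.8 kcal/mol: enough in at least four of five counted reactions. Here: 13.9 kcal/mol with the median correction, 13.8 kcal/mol by the calculation: 0.1 kcal/mol apart, inside the margin. On the same geometries the more reliable ωB97M-V/def2-TZVP gives this step an electronic barrier of 27.6 kcal/mol.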